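In `CC(=O)OC[C:5]([S:2][CH2:3][CH:1]=[CH2:8])=[CH2:6]` the sulfur S2 links two fragments. On one side stands the allyl group, with the methylene carbon C3 bonded to S2 and then to C1, and C1 doubly bonded to the terminal carbon C8. On the other side stands the vinyl group, in which C5 is bonded to S2 and doubly bonded to the terminal methylene carbon C6. C5 also carries a methylene arm that ends in an acetate ester group; none of the atoms of this arm is among the reacting atoms. In the product `CC(=O)OC[C:5](=[S:2])[CH2:6][CH2:8][CH:1]=[CH2:3]` the ends of the two fragments are joined. C6-C8 forms and S2-C3 breaks. C5-S2 rises to a double bond and C6-C5 drops to a single bond. C3-C1 rises to a double bond and C1-C8 drops to a single bond. At the transition state the reacting atoms form a ring of six atoms, and its shape is a chair.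

What would one expect from the structures alone? The forecaster reasoned that the bond from sulfur to the allyl carbon is weak, long and polarizable, so that the cyclic array should be reached at little cost. The forecaster thought that the new double bond to sulfur would be a poor one, so that the product should lend the barrier scant help. The ester arm was expected to be a spectator. From these points the forecaster concluded that the barrier should lie below that of the oxygen analogue. Since the bond to sulfur is weak, the forecaster expected its stretching to run ahead of the closing of the carbon-carbon bond. The forecaster pictured both changes as coupled in a single event, in which no intermediate would appear. The forecaster judged that a mild energy release should put the transition state midway along the path.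

Following the path calls for two conventions. For the energies, energies are given in electronic energy at B3LYP-D3(BJ)/def2-SVP in the gas phase, unless something else is named, and a barrier is counted from the minimum at the reactant end of the path. For the bonds, the bond orders are of Wiberg's kind, in the IAO basis and the charges are IAO charges. The things to look at are the distance between the two terminal carbons and the bond from sulfur to the allyl methylene. On the reactant side of the summit, at 25% of the stretch of the path in which the bonds change the electronic energy at B3LYP-D3(BJ)/def2-SVP in the gas phase is 13.7 kcal/mol above the minimum at the reactant end of the path, with C6-C8 at 2.42 Å (bond order 0.16), S2-C3 at 2.16 Å (0.71). The next question is where the summit stands, and the transition state lies at 46% of the stretch of the path in which the bonds change. The climb to it comes out as a barrier in electronic energy above the minimum at the reactant end of the path at B3LYP-D3(BJ)/def2-SVP in the gas phase that comes to 18.3 kcal/mol. A single-point energy on the same geometries yields a barrier in electronic energy above the minimum at the reactant end of the path at ωB97M-V/def2-TZVP//B3LYP-D3(BJ)/def2-SVP in the gas phase that comes to 25.2 kcal/mol. Regarding the height, the blind forecast of 24.0 kcal/mol for the barrier in electronic energy above the minimum at the reactant end of the path at B3LYP-D3(BJ)/def2-SVP in the gas phase lies 5.7 kcal/mol over the calculated value. The blind forecast that the transition state would be central holds: judged by how far the bond changes have come, the transition state is central.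

How do the two sigma bonds share the stretch? S2-C3 reaches half of its change at 44% of the stretch of the path in which the bonds change, and C6-C8 reaches half of its change at 51% of that stretch. Now the sequence: the blind forecast that S2-C3 would change before C6-C8 along the path has the numbers leaning for it: they put S2-C3 ahead, though not by enough on every measure for a firm call. As to the course of the path, the forecast that the path would run in one stage holds: along the path the bonds change in one stage. What remains is the product end, where the same two distances are read again: at 99% of the stretch of the path in which the bonds change the electronic energy at B3LYP-D3(BJ)/def2-SVP in the gas phase is 0.6 kcal/mol above the minimum at the reactant end of the path, with C6-C8 at 1.59 Å (bond order 0.92), S2-C3 at 2.92 Å (0.05).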